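`C[C@H:6]([OH:4])[C:8](O)(O)[O:7]O`

Which bonds have to be made and broken among C6, C8, O4 and O7 in `C[C@H:6]([OH:4])[C:8](O)(O)[O:7]O>>C[C@@H:6]([O:7]O)[C:8](O)(O)[OH:4]`? Two carbon-oxygen bonds form and two carbon-oxygen bonds break: this pattern the step shares with the other members of its class, steps that start from one molecule, all from two public data sets, all recomputed at one level. In the steps of one class the same bonds change and the same ones share an atom; the members have at most 9 non-hydrogen atoms.

What does the reactant hold at these atoms? It is a single neutral open-chain molecule with a chain of three carbons. C6 is the middle carbon of that chain: it bears a methyl group, a hydrogen and the hydroxyl oxygen O4, and it is bonded to C8. C8 is the end carbon of the chain and bears two hydroxyl groups beside O7. O7 is the inner oxygen of a hydroperoxy group: its other bond goes to a second oxygen, which carries a hydrogen.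

Which bonds are lost, and which are new? C6-O4 breaks, and this takes the hydroxyl oxygen off C6. C8-O7 breaks, and this takes the hydroperoxy group off C8. C8-O4 forms and C6-O7 forms. At the saddle point the reacting atoms C6, O4, C8 and O7 form a ring of four atoms.

What does the product bear? It is an isomer of the reactant. C8 now bears three hydroxyl groups, with O4 among them, and C6 now bears the hydroperoxy group through O7. As drawn, the configuration at C6 is inverted.

The two barriers told here count from the minimum at the reactant end of the path; in this class one molecule passes through the saddle point; all at B3LYP-D3(BJ)/def2-SVP, geometries and harmonic frequencies too, as an ideal gas at 298.15 K and 1 atm. Three terms lead from the electronic barrier to the free energy of activation: zero-point energy, thermal enthalpy, and minus the temperature times the entropy, each as a change. A correction of -2.4 kcal/mol leads from this step's barrier of 66.5 kcal/mol in electronic energy to 64.1 kcal/mol in free energy. 127 steps of the class are counted: their median correction is -3.5 kcal/mol, and four of five run from -4.9 kcal/mol to -2.6 kcal/mol; this step's correction lies over that range. Taking 3.5 kcal/mol off the electronic barrier of each of these steps gave the one in free energy to within 1.4 kcal/mol in at least four cases in five: the margin to keep. What the median correction gives here, 63.0 kcal/mol, misses the computed 64.1 kcal/mol by 1.1 kcal/mol: inside the margin; the margin is the longer of that range's two sides from the median, so a step beyond the end nearer the median can still lie inside it.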